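Which groups sit where, and how much does that alone allow anyone to say? The reaction as drawn is `O=[S:3]1(=O)[CH2:8][C:9](Cl)=[C:6](C2CCC2)[CH2:7]1>>O=[S:3]=O.Cl[C:9](=[CH2:8])[C:6](C1CCC1)=[CH2:7]`. The reactant holds a ring of five atoms. Going round it, S3 is bonded to C8, C8 to C9, C9 to C6, C6 to C7, and C7 back to S3. S3 carries two oxygen atoms. C7 and C8 are the two methylene carbons, and each is bonded to the sulfur. The substituents stand one atom away from those carbons: a chlorine on C9, next to C8, and a cyclobutyl group on C6, next to C7. So the two bonds to sulfur differ as drawn, each having a different neighbour. The cyclobutyl ring has no bond on the list of those that change, and the chlorine stays on C9.

The bonds C8-S3 and C7-S3 break, C8-C9 and C6-C7 rise to double bonds, and C9-C6 drops to a single bond. As drawn, from left to right, this step is a cheletropic loss of sulfur dioxide from a 3-sulfolene to a diene.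

The drawing names the bonds that change. It is silent on how high the barrier is, on where the transition state lies, and on the sequence of events. What could be reasoned from the structures alone?

The forecaster reasoned that two strong carbon-sulfur bonds must stretch before the conjugation of the diene pays back. It reasoned that the effects of the chlorine and the cyclobutyl group would roughly cancel, so the barrier should lie slightly above that of the unsubstituted parent. The forecaster expected C7-S3 to run ahead of C8-S3, since stretching C7-S3 would place developing electron deficiency or spin on C9, where the chlorine should help. The forecaster judged the step to be electronically uphill, so the transition state should sit in the middle of the path. It reasoned that bond stretching and methylene rotation would form one continuous motion, so the path should run in one stage.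

Each of these claims needs a number behind it, and each number needs its terms. Before any value is taken on trust, those terms have to be stated: what follows is electronic energy at B3LYP-D3(BJ)/def2-SVP in the gas phase wherever nothing else is named, with each barrier counted from the minimum at the reactant end of the path. Charges are IAO charges and bond orders are Wiberg bond orders in the IAO basis.

What has to be inspected is the pair of bonds to sulfur, the two that are lost in this step. At 50% of the stretch of the path in which the bonds change the electronic energy at B3LYP-D3(BJ)/def2-SVP in the gas phase is 20.1 kcal/mol above the minimum at the reactant end of the path, with C8-S3 at 2.40 Å (bond order 0.31), C7-S3 at 2.19 Å (0.42).

Where, then, does the saddle point stand? The transition state lies at 51% of the stretch of the path in which the bonds change. For its place on the path, the blind forecast that the transition state would be central holds: judged by how far the bond changes have come, the transition state is central.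

How high is that saddle point, and does the answer depend on the method? The calculation arrives at a barrier in electronic energy above the minimum at the reactant end of the path at B3LYP-D3(BJ)/def2-SVP in the gas phase that comes to 20.0 kcal/mol. Beside it stands a barrier in electronic energy above the minimum at the reactant end of the path at ωB97M-V/def2-TZVP//B3LYP-D3(BJ)/def2-SVP in the gas phase that comes to 35.1 kcal/mol. The blind forecast of 34.0 kcal/mol for the barrier in electronic energy above the minimum at the reactant end of the path at B3LYP-D3(BJ)/def2-SVP in the gas phase came out 14.0 kcal/mol too high.

Do the two bonds to sulfur change together, or one after the other? A sceptic asks for the place where each one reaches the middle of its change. C8-S3 reaches half of its change at 44% of the stretch of the path in which the bonds change. C7-S3 reaches half of its change at 51% of that stretch. The blind forecast that C7-S3 would change before C8-S3 along the path has the numbers leaning against it: they put C8-S3 ahead, though not by enough on every measure for a firm call.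

And how many stages does the path have? The forecast that the path would run in one stage holds: the path has a single stage.

One question remains on the far side of the saddle point: how much is left of the two bonds to sulfur? At 98% of the stretch of the path in which the bonds change the electronic energy at B3LYP-D3(BJ)/def2-SVP in the gas phase is 8.7 kcal/mol above the minimum at the reactant end of the path, with C8-S3 at 2.89 Å (bond order 0.05), C7-S3 at 2.73 Å (0.09). The point at 98% of that stretch is not the path's end: its energy stands 8.4 kcal/mol above the minimum at the product end of the path. The step carries a 0.3 kcal/mol reaction energy in electronic energy between the minima at the two ends of the path at B3LYP-D3(BJ)/def2-SVP in the gas phase. The def2-SVP basis is too small for the bonds of oxidised sulfur. This step's reaction energy is better taken from ωB97M-V/def2-TZVP, which on the same geometries gives +13.5 kcal/mol.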